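`C[Se@:4](=[O:9])[CH:8]1CCC(C(F)(F)F)(C(F)(F)F)C[CH2:2]1`

Selenium Se4 carries a methyl group and the oxygen O9, and its third bond runs to the ring carbon C8. The neighbouring ring carbon C2 bears the hydrogen H2. The ring has six members, and one ring carbon holds two trifluoromethyl groups. That carbon is joined to C2 through one methylene and to C8 through two.

The reaction as drawn is `C[Se@:4](=[O:9])[CH:8]1CCC(C(F)(F)F)(C(F)(F)F)C[CH2:2]1>>C[Se:4][OH:9].FC(F)(F)C1(C(F)(F)F)CC[CH:8]=[CH:2]C1`.

As drawn, from left to right, this step is a selenoxide syn elimination.

In the drawing, H2-O9 forms, H2-C2 breaks, C8-Se4 breaks, and C2-C8 rises to a double bond.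

The forecaster reasoned that the oxygen on selenium would be basic enough to abstract H2 readily. The forecaster reasoned that the weak C8-Se4 bond would give way easily. It expected these two features to hold the barrier down. It reasoned that the step would trade the C8-Se4 and H2-C2 bonds for a strong H2-O9 bond and a pi bond between C2 and C8. It expected the polarized selenium-oxygen linkage to relax to an ordinary single bond. It expected the electronic energy to drop on balance.

Unless something else is named, an energy here is an electronic energy at ωB97M-V/def2-TZVP on geometries from B3LYP-D3(BJ)/def2-SVP in the gas phase and a barrier is counted from the reactant at its lowest located minimum.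

The bare electronic energy is where the discussion of this saddle point starts, and the calculation finds a barrier that comes to 26.1 kcal/mol above the reactant at its lowest located minimum, in electronic energy at ωB97M-V/def2-TZVP//B3LYP-D3(BJ)/def2-SVP in the gas phase.

On the height of this saddle point, the blind forecast of 22.0 kcal/mol for the barrier in electronic energy above the reactant at its lowest located minimum at ωB97M-V/def2-TZVP//B3LYP-D3(BJ)/def2-SVP in the gas phase lies 4.1 kcal/mol under the calculated value.

Zero-point energy comes next, with a barrier that comes to 22.5 kcal/mol above the reactant at its lowest located minimum, in electronic energy with zero-point energy at ωB97M-V/def2-TZVP//B3LYP-D3(BJ)/def2-SVP in the gas phase.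

Enthalpy brings a barrier that comes to 22.4 kcal/mol above the reactant at its lowest located minimum, in enthalpy at ωB97M-V/def2-TZVP//B3LYP-D3(BJ)/def2-SVP in the gas phase.

Free energy gives a barrier that comes to 23.2 kcal/mol above the reactant at its lowest located minimum, in free energy (harmonic, 1 atm) at ωB97M-V/def2-TZVP//B3LYP-D3(BJ)/def2-SVP in the gas phase.

The treatment of low modes after Grimme gives each vibration an entropy between that of a harmonic oscillator and that of a free rotor, closer to the rotor the softer the vibration, while zero-point energy and enthalpy stay harmonic.

With this treatment the calculation arrives at a barrier that comes to 22.7 kcal/mol above the reactant at its lowest located minimum, in free energy (low modes after Grimme, 1 atm) at ωB97M-V/def2-TZVP//B3LYP-D3(BJ)/def2-SVP in the gas phase.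

The other standard state brings a barrier that comes to 23.2 kcal/mol above the reactant at its lowest located minimum, in free energy (harmonic, 1 M) at ωB97M-V/def2-TZVP//B3LYP-D3(BJ)/def2-SVP in the gas phase.

Its low-mode counterpart is a barrier that comes to 22.7 kcal/mol above the reactant at its lowest located minimum, in free energy (low modes after Grimme, 1 M) at ωB97M-V/def2-TZVP//B3LYP-D3(BJ)/def2-SVP in the gas phase.

The count can also start elsewhere, and here the path has a barrier that comes to 26.1 kcal/mol above the minimum at the reactant end of the path, in electronic energy at ωB97M-V/def2-TZVP//B3LYP-D3(BJ)/def2-SVP in the gas phase.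

The step ends with a reaction energy of -5.8 kcal/mol between the minima at the two ends of the path, in electronic energy at ωB97M-V/def2-TZVP//B3LYP-D3(BJ)/def2-SVP in the gas phase.

The method of the geometries reports a reaction energy of -7.4 kcal/mol between the minima at the two ends of the path, in electronic energy at B3LYP-D3(BJ)/def2-SVP in the gas phase.

Separation of the products brings a reaction energy of 0.1 kcal/mol between the separate, relaxed molecules of the two sides, in electronic energy at ωB97M-V/def2-TZVP//B3LYP-D3(BJ)/def2-SVP in the gas phase.

The blind forecast of -8.0 kcal/mol for the reaction energy in electronic energy between the separate, relaxed molecules of the two sides at ωB97M-V/def2-TZVP//B3LYP-D3(BJ)/def2-SVP in the gas phase lies 8.1 kcal/mol under the calculated value.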